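What does a reader see on meeting `C[C:1]1=[C:2](N)N[C:4](=O)[C:8]1=[O:7]` beside `C[C:1](=[C:8]=[O:7])[C@@:2]1(N)N[C:4]1=O`? The forecaster thought at once of a shift of the amide carbonyl carbon C4 from one neighbour to another. The drawn structures say this much: C4-C8 breaks, C4-C2 forms, and the carbon C8 with its oxygen O7 ends outside any ring, attached to C1 alone. The labelled reaction is `C[C:1]1=[C:2](N)N[C:4](=O)[C:8]1=[O:7]>>C[C:1](=[C:8]=[O:7])[C@@:2]1(N)N[C:4]1=O`.

How would such a shift look at its top, and what would it cost? The forecaster reasoned that C2 would supply the electrons for the new bond, which is probably mistaken, since C2 is the electrophilic end of its double bond and C1 the nucleophilic one. On that premise it pictured the electrons of the old bond sliding onto C8 as C4 swings across. In the forecaster's view nothing would stabilise the top of the path, since conjugation across the ring should be destroyed there. The forecaster judged that a small ring and a ketene should make an energy-rich product. The forecaster concluded that the transition state should be late and bridged. It expected the new bond to be quite short there, and it expected the old bond to be stretched but still partly in place. A large barrier was expected as well.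

What has to be known before anything else? The geometry of the saddle point, where the reacting atoms form a ring of four atoms. How close has C4 come to C2? The optimised structure has C4-C2 measuring 1.95 Å at the transition state, against C4-C2 measuring 1.50 Å at the product end of the path. On this distance, the blind forecast of 1.85 Å for C4-C2 at the transition state is 0.10 Å shorter than the calculated value and counts as a hit.

And how far has C4 moved from C8? The starting geometry shows C4-C8 measuring 1.57 Å at the reactant end of the path, and the saddle point shows C4-C8 measuring 2.47 Å at the transition state. The forecast of 2.00 Å for C4-C8 is 0.47 Å shorter than the calculated value.

Lengths alone do not tell what share of a bond is left. A convention is needed for that question: the charges are IAO charges and the bond orders are of Wiberg's kind, in the IAO basis, at B3LYP-D3(BJ)/def2-SVP. In these terms the saddle point carries a C4-C2 bond order of 0.39 at the transition state and a C4-C8 bond order of 0.14. Set against the two ends of the path, C4-C2 has covered 45% of the way to its product bond order, while C4-C8 has covered 84% of the way to its product bond order. What of the two bonds of the ketene unit? The same analysis gives a C8-C1 bond order of 1.54 and a C8-O7 bond order of 1.99. For the pair of bonds that are made and unmade, the two forming and breaking bonds have made 64% of their change in bond order on average. Where on the path does the saddle point then lie? The blind forecast that the transition state would be late holds: the saddle point is late.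

Only the energies remain, and they need a convention too: unless something else is named, an energy here is an electronic energy at M06-2X/def2-TZVP on geometries from B3LYP-D3(BJ)/def2-SVP in the gas phase, and a barrier is counted from the minimum at the reactant end of the path. How do the two ends of the path compare? Between them the calculation finds a 54.8 kcal/mol reaction energy in electronic energy between the minima at the two ends of the path at M06-2X/def2-TZVP//B3LYP-D3(BJ)/def2-SVP in the gas phase. How high is the top, and does the answer depend on the functional? On that point, keeping the structures of the saddle point and of the minima on both sides as B3LYP-D3(BJ)/def2-SVP gave them, the barrier in electronic energy above the minimum at the reactant end of the path in the gas phase is 81.7 kcal/mol at B3LYP-D3(BJ)/def2-SVP, 83.4 kcal/mol at ωB97M-V/def2-TZVP and 83.4 kcal/mol at M06-2X/def2-TZVP. For the height of the climb, the blind forecast of 46.0 kcal/mol for the barrier in electronic energy above the minimum at the reactant end of the path at M06-2X/def2-TZVP//B3LYP-D3(BJ)/def2-SVP in the gas phase lies 37.4 kcal/mol under the calculated value.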